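Faced with `c1c(C(c2c[c:6]3[C@@H:7]([C@H](O)C(C)(C)Oc3cc2)NC(=O)c2ccc(cc2)F)=O)cccc1.C1([N:5](C(c2c1cccc2)=O)[O:2])=O>>c1(ccc2OC(C)([C@H]([C:7](NC(c3ccc(F)cc3)=O)[c:6]2c1)O)C)C(c1ccccc1)=O.O=C1[N:5](C(=O)c2c1cccc2)[OH:2]`, the forecaster reasoned that the electrophilic oxygen radical of the phthalimide oxyl would take H7 from C7.

Read left to right, the step is a hydrogen atom transfer to the phthalimide N-oxyl radical.

We read the board before going on. C7 carries H7 and the amide nitrogen, and it is bonded to the ring carbon C6 and to the carbon bearing the hydroxyl group. O2 sits on N5 in the phthalimide oxyl. In the products the former H7 sits on O2, so C7-H7 breaks and H7-O2 forms.

The forecaster had the structures, the changing bonds, the method and what was asked, and no number. The forecaster judged that the oxygen-hydrogen bond made in the hydroxyimide would be only moderately strong, and that this oxyl would be a fairly tame radical. It reasoned that the carbon-hydrogen bond at C7 should be clearly weakened. The radical left at C7 was expected to spread into the fused ring through C6 and to gain from the nitrogen lone pair, though the forecaster assumed that the amide carbonyl would reduce that donation. The step should then come out close to thermoneutral, with a slight downhill bias. The forecaster judged that the electron-poor oxyl should pair well with a carbon beside nitrogen and with an electron-rich ring. Against that, the forecaster argued that the tertiary centre at C7 should be a harder target. It also reasoned that the partners would bind to each other before reacting, and that losing part of that binding at the saddle point would raise the barrier. The forecaster judged that these items should yield one figure for the barrier. The forecaster expected a nearly central transition state for a step so close to thermoneutral. The hydrogen should lie slightly closer to oxygen, since oxygen-hydrogen bonds should be the shorter ones. The forecaster guessed a length for each of the two bonds at H7 on that picture.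

Now we turn to the calculation, and we fix the convention: counting starts at the complex of both partners, in gas-phase electronic energy.

The neural network potential OrbMol v2 produced both geometries and energies. The potential imitates ωB97M-V with def2-TZVPD. The electronic energies were corrected by a small network taught on like steps at the potential's target DFT level.

How high is the step? The calculation shows an activation barrier of 20.2 kcal/mol. The blind guess of 13.0 kcal/mol for the barrier turned out 7.2 kcal/mol too low. Only one starting arrangement and conformer of the partners was followed.

Beside it we write a 7.0 kcal/mol reaction energy, from one end of the path to the other, where the products remain together as one complex. At this level, counted from complex to complex, the step is uphill, so the guess of a slight downhill bias did not hold.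

On the oxyl side we look at the bond between nitrogen and oxygen, with an N5-O2 length of 1.25 Å in the path's first minimum, N5-O2 at 1.32 Å in the transition structure and N5-O2 at 1.36 Å at the product end of the path.

On the substrate side the computed structures have a C6-C7 distance of 1.51 Å at the reactant end, C6-C7 at 1.46 Å at the saddle point and C6-C7 at 1.41 Å in the path's last minimum.

That leaves the two bonds at H7 itself. For the carbon-hydrogen bond we write C7-H7 at 1.09 Å at the reactant end, then C7-H7 at 1.30 Å at the saddle point. The guess of 1.30 Å for C7-H7 turned out right to the printed digit.

For the oxygen-hydrogen bond we write H7-O2 at 0.98 Å at the end of the path, then H7-O2 at 1.25 Å at the saddle. The forecast of 1.20 Å for H7-O2 proved 0.05 Å too short. Electronic energies include no zero-point energy, and a hydrogen moves in this step.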